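The two reactants are `[H]/[N:1]=[CH:6]\O` and `C/[CH:2]=[C:5](/C)[NH2:3]`, and the product is `[H]/[N:3]=[C:5](\C)[CH:2](C)[CH:6](O)[NH2:1]`. In the first molecule C6 is doubly bonded to N1 and carries a hydroxyl group and one hydrogen; N1 carries one hydrogen. In the second molecule C2 and C5 are joined by a double bond, each of them bears a methyl group, and C5 also bears the amino nitrogen N3, from which H3 is taken. The drawn structures fix what must happen. C2-C6 forms, H3-N1 forms, and N3-H3 breaks. C5-C2 drops to a single bond, C5-N3 rises to a double bond, and C6-N1 drops to a single bond. The reacting atoms N3, C5, C2, C6, N1 and H3 form a ring of six atoms at the transition state.

From the structures alone, the forecaster reasoned that the amino group would push electron density toward C2 and make it a good nucleophile. It reasoned that the hydroxyl group on C6 would blunt the electrophilic character of that carbon, so that the making of the carbon-carbon bond should be the harder motion and should come first. The forecaster pictured positive charge building on N3 and negative charge on N1 once the carbons were joined, so that H3 would cross only afterwards. A profile in two stages through one saddle point was therefore expected, with C2-C6 changing before N3-H3. The forecaster judged that the cyclic arrangement would help, but that two neutral partners should still have to pay a moderate price. With the carbon-carbon bond partly made and the hydrogen not yet moved, the saddle point was expected to be central.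

Two conventions are needed for the walk along the path: charges are IAO charges and bond orders are Wiberg bond orders in the IAO basis; and energies are given in electronic energy at B3LYP-D3(BJ)/def2-SVP in the gas phase, unless something else is named, and a barrier is counted from the complex of the two partners. At the reactant end the things to look at are the distance between the two carbons and the position of H3 between its two nitrogens: at 3% of the stretch of the path in which the bonds change the electronic energy at B3LYP-D3(BJ)/def2-SVP in the gas phase is 8.4 kcal/mol above the complex of the two partners, with C2-C6 at 2.61 Å (bond order 0.06), H3-N1 at 1.82 Å (0.10), N3-H3 at 1.03 Å (0.81). The top of the climb comes next. The calculation finds a 27.0 kcal/mol barrier in electronic energy above the complex of the two partners at B3LYP-D3(BJ)/def2-SVP in the gas phase, and single points on the same geometries give a 32.8 kcal/mol barrier in electronic energy above the complex of the two partners at ωB97M-V/def2-TZVP//B3LYP-D3(BJ)/def2-SVP in the gas phase. On the height, the blind forecast of 21.0 kcal/mol for the barrier in electronic energy above the complex of the two partners at B3LYP-D3(BJ)/def2-SVP in the gas phase came out 6.0 kcal/mol too low. Where on the path does this summit stand? The transition state lies at 41% of the stretch of the path in which the bonds change. The blind forecast that the transition state would be central holds: judged by how far the bond changes have come, the transition state is central.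

The next thing to follow is H3, which has one bond to give up and one to make. For this pair, along the path N3-H3 and H3-N1 change together. Now the sequence of carbon-carbon bond and hydrogen transfer: the blind forecast that C2-C6 would change before N3-H3 along the path has the numbers leaning against it: toward the product end they put N3-H3 ahead, though not by enough on every measure for a firm call. As to the shape of the profile, the forecast that the path would run in two stages does not hold: the path has a single stage. Toward the product end the same three contacts are worth a second look, again the carbon pair and the two nitrogen contacts of H3: at 74% of the stretch of the path in which the bonds change the electronic energy at B3LYP-D3(BJ)/def2-SVP in the gas phase is 13.9 kcal/mol above the complex of the two partners, with C2-C6 at 1.93 Å (bond order 0.70), H3-N1 at 1.04 Å (0.80), N3-H3 at 1.76 Å (0.11).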